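The first thought on seeing these structures goes to the bridge: `O=[C:2]1[C@H:11]2[CH:6]=[C:8](C(F)(F)F)[C@@H:7]([O:3]1)[C:9](c1cccs1)=[CH:10]2>>O=[C:2]=[O:3].FC(F)(F)[c:8]1[cH:6][cH:11][cH:10][c:9](-c2cccs2)[cH:7]1`. As drawn, from left to right, this step is a retro-Diels-Alder loss of carbon dioxide from the bicyclic adduct of a 2-pyrone and an alkyne.

The reactant `O=[C:2]1[O:3][C@H:7]2[C:9](c3cccs3)=[CH:10][C@@H:11]1[CH:6]=[C:8]2C(F)(F)F` has a six-membered carbon ring spanned by a two-atom lactone bridge. C2 carries the carbonyl oxygen and is joined to C11, and O3 is joined to C7. The ring holds two double bonds, C6-C8 and C10-C9. The trifluoromethyl group stands on C8 and the thiophene ring on C9. C7 lies between C8 and C9, and C11 lies between C6 and C10. Two bonds break, C11-C2 and C7-O3. The bridge leaves as `O=C=O`, and the ring remains as the benzene ring of `FC(F)(F)c1cccc(-c2cccs2)c1`.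

From these drawings alone the forecaster reasoned that freeing carbon dioxide and building a benzene ring would give the step a large driving force. It argued that a step with that much driving force would have its transition state on the reactant side of the path. The forecaster expected an early transition state. It expected the barrier to lie below that of a plain cycloreversion of an unactivated bicycle. The escape of a gas molecule should help further.

The forecaster then turned to the two breaking bonds. It reasoned that stretching C7-O3 would put positive character on C7, next to the carbon that carries the thiophene ring. It mistakenly held that this ring should donate into such a centre, but the ring stands on C9, the middle carbon of the allyl unit, where it cannot donate to C7 by resonance. The oxygen end should leave as an incipient carboxylate, which would be a good electron sink. C11 would have the alkene with the trifluoromethyl group beside it, and that group should disfavour any positive buildup there. The forecaster concluded that C7-O3 would be further along than C11-C2 at the transition state.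

Now to the calculation, beginning with the two bonds that break. The carbon side of the bridge runs from C11-C2 at 1.55 Å at the reactant end of the path to C11-C2 at 1.78 Å at the transition state. The forecast of 2.10 Å for C11-C2 was 0.32 Å too long. The oxygen side of the bridge runs from C7-O3 at 1.45 Å at the reactant end of the path to C7-O3 at 1.90 Å at the transition state. The forecast of 2.40 Å for C7-O3 was 0.50 Å too long.

The bonding around these two links comes next, and the charges are IAO charges and the bond orders are of Wiberg's kind, in the IAO basis, at B3LYP-D3(BJ)/def2-SVP. The ring bonds drawn double in the reactant stand at C6-C8 with a bond order of 1.65 at the transition state and C10-C9 with a bond order of 1.61. The ring bonds at the carbon that held the carbonyl group read C11-C6 with a bond order of 1.12 and C11-C10 with a bond order of 1.12. Those at the carbon that held the oxygen read C8-C7 with a bond order of 1.15 and C7-C9 with a bond order of 1.13. In the departing bridge the calculation has O3-C2 with a bond order of 1.41. The path has a single stage.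

How far have the two breaking bonds come along that path? The optimised saddle point has C11-C2 with a bond order of 0.61 at the transition state and C7-O3 with a bond order of 0.47. C11-C2 stands at 32% of its change in bond order, and C7-O3 stands at 49% of its change in bond order. The two breaking bonds have made 41% of their change in bond order on average. The pair has a synchronicity of 0.80 at the transition state. The blind forecast that the transition state would be early does not hold: the saddle point is central.

That leaves the energy of the step. Here energies are given in free energy (harmonic, 1 atm) at B3LYP-D3(BJ)/def2-TZVP//B3LYP-D3(BJ)/def2-SVP in the gas phase, unless something else is named, and a barrier is counted from the minimum at the reactant end of the path. The whole step comes out with a reaction energy of -60.7 kcal/mol in free energy (harmonic, 1 atm) between the minima at the two ends of the path at B3LYP-D3(BJ)/def2-TZVP//B3LYP-D3(BJ)/def2-SVP in the gas phase. How high is the climb to the saddle point? On the geometries optimised at B3LYP-D3(BJ)/def2-SVP, the saddle point's and those of the minima on both sides, the barrier in free energy (harmonic, 1 atm) above the minimum at the reactant end of the path in the gas phase comes to 14.7 kcal/mol at B3LYP-D3(BJ)/def2-SVP, 19.2 kcal/mol at M06-2X/6-311+G(d,p), 16.7 kcal/mol at PBE0-D3(BJ)/def2-TZVP, 17.8 kcal/mol at ωB97X-D/6-311+G(d,p) and 12.7 kcal/mol at B3LYP-D3(BJ)/def2-TZVP. The blind forecast of 24.0 kcal/mol for the barrier in free energy (harmonic, 1 atm) above the minimum at the reactant end of the path at B3LYP-D3(BJ)/def2-TZVP//B3LYP-D3(BJ)/def2-SVP in the gas phase was 11.3 kcal/mol too high. On the same geometries the more reliable ωB97M-V/def2-TZVP puts this step's reaction energy about 8 kcal/mol higher than B3LYP-D3(BJ)/def2-TZVP does, which would make it about -53 kcal/mol in free energy.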